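In `C=[CH:6][C:8](=O)[N:4](O)[CH:3]=O` the vinyl carbon C6 is bonded to the acyl carbon C8, and the nitrogen N4 carries C8, a hydroxyl group and the formyl carbon C3. The products are `C=[CH:6][CH:3]=O` and `O=[C:8]=[N:4]O`. Reading one drawing against the other, C3-C6 forms, while C8-C6 breaks and N4-C3 breaks. The formyl carbon passes from nitrogen to the vinyl carbon. In the second fragment N4-C8 rises to a double bond. The reacting atoms C3, N4, C8 and C6 form a ring of four atoms at the transition state. Which other reactions change the same bonds, and what can they tell about this one ahead of its own calculation?

The class is defined by the bonds that form, break and change their bond order (C3-C6 forms, C8-C6 and N4-C3 break, and N4-C8 changes its bond order), by one reactant molecule and by the RGD1 data set, computed anew at B3LYP-D3(BJ)/def2-SVP; nothing else is shared by rule. The numbers of the class are counted over 31 of the reactions of this class from the RGD1 data set that we have computed anew, each with a path of our own that joins its two ends.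

Geometry is taken up ahead of the energies. How far apart do the reacting atoms stand at the saddle points of these relatives? For the forming bond the count yields a median C3-C6 length of 1.95 Å at the transition states of the class and a 90th-percentile C3-C6 length of 2.18 Å. For the bond from nitrogen to the migrating carbon it yields a median N4-C3 length of 1.60 Å and a 90th-percentile N4-C3 length of 1.89 Å. From such numbers a length can be proposed for the present case, and the proposal can be set beside the optimised saddle point. For the new carbon-carbon contact, the class card's estimate of 1.97 Å for C3-C6 at the transition state, made without this reaction, came out 0.31 Å too long. For the carbon-carbon bond that is given up, the class card's estimate of 2.12 Å for C8-C6 at the transition state, made without this reaction, came out 0.20 Å too long. For the third bond, the class card's estimate of 1.60 Å for N4-C3 at the transition state, made without this reaction, came out 0.06 Å too long. The optimised structure itself has 1.66 Å for C3-C6 and 1.92 Å for C8-C6 and 1.54 Å for N4-C3 at the transition state. Of the two carbon-carbon distances, C8-C6 at the transition state, 1.92 Å, is longer than C3-C6, 1.66 Å.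

Lengths of unlike bonds do not by themselves say how far a change has gone, and bond orders serve for that question; bond orders are Wiberg bond orders in the IAO basis, at B3LYP-D3(BJ)/def2-SVP. By this measure, at the transition state, N4-C3 is less advanced than C3-C6. Likewise, at the transition state, C8-C6 is further along than N4-C3. On the position along the path, the saddle point is central.

How high is the barrier of such a four-atom exchange? A convention is needed at this point: what follows is electronic energy at ωB97M-V/def2-TZVP on geometries from B3LYP-D3(BJ)/def2-SVP in the gas phase wherever nothing else is named, with each barrier counted from the minimum at the reactant end of the path. The anchor that the relatives supply is a median barrier of the class of 84.1 kcal/mol in electronic energy above the minimum at the reactant end of the path. The upper part of their distribution is marked by a 90th-percentile barrier of the class of 101.0 kcal/mol. Carried over to the present reaction, the class card's estimate of 84.9 kcal/mol for the barrier in electronic energy above the minimum at the reactant end of the path at ωB97M-V/def2-TZVP//B3LYP-D3(BJ)/def2-SVP in the gas phase, made without this reaction, came out 10.3 kcal/mol too high. How reliable is this way of estimating over the whole set? The test over the set returns a mean absolute error of 12.4 kcal/mol for the card's own estimate of the barrier in electronic energy (the median of the other members), each member left out in turn. For the reaction itself the calculation finds a barrier of 74.6 kcal/mol in electronic energy above the minimum at the reactant end of the path at ωB97M-V/def2-TZVP//B3LYP-D3(BJ)/def2-SVP in the gas phase. The two fragments at the far end of the path correspond to a reaction energy of 25.5 kcal/mol in electronic energy between the minima at the two ends of the path at ωB97M-V/def2-TZVP//B3LYP-D3(BJ)/def2-SVP in the gas phase.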